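`C[N:5](C)[C@@:1]1(CC2CCCC2)[N:6]=[N:4]1`

Student: Which bonds have to change in this step, and what sits at the carbon that reacts?

Tutor: The bonds C1-N6 and C1-N4 have to break, and no bond forms between atoms that were unconnected: `C[N:5](C)[C@@:1]1(CC2CCCC2)[N:6]=[N:4]1>>C[N:5](C)[C:1]CC1CCCC1.[N:6]#[N:4]`. As drawn, from left to right, this step is a loss of dinitrogen from a diazirine to a carbene. The reactant, `C[N:5](C)[C:1]1(CC2CCCC2)[N:6]=[N:4]1`, is a three-membered ring made of C1, N6 and N4, with a double bond drawn between the two nitrogens. C1 is the only carbon in that ring, and outside it C1 carries two groups. One is a dimethylamino group, attached through N5, which bears the two methyl groups. The other is a cyclopentylmethyl group: a methylene carbon on C1, and on that methylene a saturated five-membered carbon ring. Neither N6 nor N4 carries any substituent, and C1 carries no hydrogen. On the product side stand two separate molecules. One is `[N:6]#[N:4]`, made of N6 and N4 alone, and N6-N4 rises to a triple bond. The other is `C[N:5](C)[C:1]CC1CCCC1`, the carbene, in which C1 has two neighbours left, N5 and the methylene carbon. No atom on either side is drawn with a formal charge.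

Both levels are run on one set of geometries, from B3LYP-D3(BJ)/def2-SVP; each reaction energy is taken between the separate, relaxed molecules of the two sides; the comparison is of electronic energies in the gas phase. This step's reaction energy reads -18.7 kcal/mol at M06-2X/def2-TZVP and -20.2 kcal/mol at ωB97M-V/def2-TZVP; that is a shift of -1.5 kcal/mol. In this class, with 107 steps counted, the shift has a median of -2.6 kcal/mol, eight of ten from -2.9 kcal/mol to -1.8 kcal/mol; this step, one of those counted, lies over that span. Given a further step of the class, the estimate of the reaction energy at ωB97M-V/def2-TZVP is the value at M06-2X/def2-TZVP less 2.6 kcal/mol; the margin is 0.8 kcal/mol, that span's farthest reach from its median; that margin is on the change of level alone. For this step the rule yields -18.7 kcal/mol less 2.6 kcal/mol, that is -21.3 kcal/mol; the value computed at ωB97M-V/def2-TZVP is -20.2 kcal/mol; 1.1 kcal/mol apart, outside the margin.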